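For the step `CCO[C:5](/[CH:4]=[N:7]/C)=[N+:9]=[N-:2]>>CCO[c:5]1[cH:4][n:7](C)[n:2][n:9]1`, how far along the path from the open chain to the ring does the saddle point lie, and where does that place the step among others of its class?

One bond has to be made, N7-N2, and no bond has to be broken outright. N7-C4 and C5-N9 drop to single bonds, and C4-C5 rises to a double bond. N9-N2 joins the same two atoms on both sides of the arrow, and the drawn structures give it no change of their own.

The step drawn here, read from left to right, is a ring closure of an alpha-diazoimine to a 1,2,3-triazole.

The reactant is `CCO[C:5](/[CH:4]=[N:7]/C)=[N+:9]=[N-:2]`. Its five reacting atoms are linked in one open chain, in the order N7, C4, C5, N9, N2. N7 stands at one end of that chain and N2 at the other, so the new bond between them closes a ring. C5 carries the ethoxy group through its oxygen and is double-bonded to N9 of the diazo group. N9 bears the positive formal charge, and the terminal atom N2 bears the negative one. C4 carries one hydrogen and is double-bonded to N7, the imine nitrogen. N7 bears a methyl group.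

The product is `CCO[c:5]1[cH:4][n:7](C)[n:2][n:9]1`. It has a five-membered ring with three nitrogen atoms and two carbon atoms. Its members run N7, C4, C5, N9, N2 and back to N7, which puts the three nitrogen atoms in a row. Each group keeps its atom: the methyl group stands on N7, the hydrogen on C4 and the ethoxy group on C5. N2 and N9 carry no substituent, and the product is drawn with no formal charges. Reactant and product are isomers: one molecule turns into one molecule, with no partner, and nothing is added or lost. The ethoxy group and the methyl group stand beside the reacting atoms, and none of their own bonds is among those that change.

How far a bond has come means the share that it has made of its change in Wiberg bond order between the path's two ends; energies are electronic, at B3LYP-D3(BJ)/def2-SVP, in the gas phase, counted from the minimum at the reactant end of the path. The step has a barrier of 6.0 kcal/mol and a reaction energy of -32.4 kcal/mol. The saddle point has N7-N2 at 2.38 Å (bond order 0.27). The 54 steps of its class, computed alike, have a median of 20% for how far the forming bond has come at the saddle point, and eight of ten lie between 16% and 23%; here it is 16%: this step lies at the lower edge of that span. These steps split at their median reaction energy, -22.4 kcal/mol: the more downhill half has its saddle points at a median of 19%, the other half at 21%: in this class the bonds have come less far at the saddle points of the more downhill steps; this step is of the more downhill half. Beside two other classes computed alike, from the most downhill on, each with its median reaction energy and the median of how far the bonds have come at its saddle points: a diimide reduction of an alkyne, 67 steps: -89.5 kcal/mol, 15%; this step's class, 54 steps: -22.4 kcal/mol, 20%; a loss of dihydrogen from a cyclohexa-1,4-diene to an arene, 45 steps: -3.4 kcal/mol, 47%.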